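`CC[CH:5]=[N+:6]=[N-:9].C[C:1]([N+](=O)[O-])=[CH2:7]`

The bonds to be made and the double bonds to be given up lie among C5, N6, N9, C1 and C7 in `CC[CH:5]=[N+:6]=[N-:9].C[C:1]([N+](=O)[O-])=[CH2:7]>>CC[C@H:5]1[N:6]=[N:9][CH2:7][C@:1]1(C)[N+](=O)[O-]`. The step drawn here, read from left to right, is a 1,3-dipolar cycloaddition of a diazo compound to an alkene. On the left stands the diazo compound `CC[CH:5]=[N+:6]=[N-:9]`: C5 carries an ethyl group and one hydrogen and is doubly bonded to N6, which bears a formal plus charge, and N6 is joined to the end nitrogen N9, which bears a formal minus charge. Its partner is the alkene `[CH2:7]=[C:1](C)[N+](=O)[O-]`: C1 carries a methyl group and a nitro group and is doubly bonded to C7, a methylene end. On the right stands one molecule, `CC[C@H:5]1[N:6]=[N:9][CH2:7][C@:1]1(C)[N+](=O)[O-]`, with a ring of five atoms in the order C5, N6, N9, C7, C1. Two bonds form: C5-C1 joins the two carbons that carry the substituents, and N9-C7 joins the end nitrogen to the methylene carbon. No bond breaks outright. C5-N6 drops to a single bond, and C1-C7 drops to a single bond. In the ring, N6 and N9 are joined by a double bond, and neither carries a formal charge. C5 bears one hydrogen and C1 bears none, and both are stereocentres, each drawn with a defined configuration. The energies are electronic, in the gas phase; a reaction energy is the difference between the separate, relaxed molecules of the two sides; the geometries come from B3LYP-D3(BJ)/def2-SVP and stay the same at both levels. For this step the calculation gives a reaction energy of -35.0 kcal/mol at B3LYP-D3(BJ)/def2-SVP and of -40.6 kcal/mol at ωB97M-V/def2-TZVP: the reaction energy shifts by -5.6 kcal/mol. Among the 719 steps counted for this class, the shift has a median of -5.9 kcal/mol, eight of ten from -7.4 kcal/mol to -4.4 kcal/mol; this step is among those counted and lies inside that span. Given a further step of the class, the estimate of the reaction energy at ωB97M-V/def2-TZVP is the value at B3LYP-D3(BJ)/def2-SVP less 5.9 kcal/mol, with a margin of 1.5 kcal/mol (how far the span above reaches from its median); it is the shift's spread that the margin measures: how near either level comes to the true value is another matter. On this step: -35.0 kcal/mol less 5.9 kcal/mol gives -40.9 kcal/mol, against -40.6 kcal/mol at ωB97M-V/def2-TZVP, a gap of 0.3 kcal/mol, inside the margin.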